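Let's begin with what the drawing itself tells you: `c1ccc(/[CH:2]=[CH:7]/[CH2:4][SiH3:3])cc1>>c1ccc([C@H:2]([SiH3:3])[CH:7]=[CH2:4])cc1`. On the left, C2 carries the phenyl ring and a hydrogen, and it is doubly bonded to C7. C7 carries one hydrogen and is singly bonded to C4, a methylene carbon that holds the silyl group through Si3. On the right, C2 carries the phenyl ring, a hydrogen, the silyl group and the vinyl group, four different groups in all, and C4 is a terminal methylene end.

The step drawn here, read from left to right, is a 1,3-silyl shift of an allylsilane.

Which bonds must change? Si3-C2 forms and Si3-C4 breaks. C4-C7 rises to a double bond, and C7-C2 drops to a single bond.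

Now, you have one saddle point here, and it can be quoted as several numbers. So let's put the open questions on the board. How high is the barrier? From which point do you count it? What happens when the same structures go to other levels of theory? And where does the step lead?

We need a convention before any energy: barriers are counted from the reactant at its lowest located minimum; unless something else is named they are given in electronic energy, in the gas phase, at ωB97M-V/def2-TZVP//B3LYP-D3(BJ)/def2-SVP. On that footing, the calculation gives a barrier in electronic energy above the reactant at its lowest located minimum at ωB97M-V/def2-TZVP//B3LYP-D3(BJ)/def2-SVP in the gas phase that comes to 47.3 kcal/mol.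

What about the starting point? The minimum at the reactant end of the path is a zero of its own, and counting from there you get a barrier in electronic energy above the minimum at the reactant end of the path at ωB97M-V/def2-TZVP//B3LYP-D3(BJ)/def2-SVP in the gas phase that comes to 47.3 kcal/mol.

And the level of theory? Here the structures stay put and only the energy method changes. In the calculation, keeping the structures of the saddle point and of the minima on both sides as B3LYP-D3(BJ)/def2-SVP gave them, the barrier in electronic energy above the reactant at its lowest located minimum in the gas phase is 48.2 kcal/mol at B3LYP-D3(BJ)/def2-SVP, 47.4 kcal/mol at M06-2X/6-31G(d), 45.7 kcal/mol at PBE0-D3(BJ)/def2-SVP, 43.9 kcal/mol at PBE0-D3(BJ)/def2-TZVP and 47.3 kcal/mol at ωB97M-V/def2-TZVP.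

How far does each move from the level that produced the geometries? Take them one at a time. For the first pair, in electronic energy in the gas phase, the change from B3LYP-D3(BJ)/def2-SVP to M06-2X/6-31G(d)//B3LYP-D3(BJ)/def2-SVP moves the barrier, counted from the reactant at its lowest located minimum, by 0.8 kcal/mol, which counts as about the same. Your next comparison is this one: in electronic energy in the gas phase, the change from B3LYP-D3(BJ)/def2-SVP to PBE0-D3(BJ)/def2-SVP//B3LYP-D3(BJ)/def2-SVP lowers the barrier, counted from the reactant at its lowest located minimum, by 2.5 kcal/mol. For the third, in electronic energy in the gas phase, the change from B3LYP-D3(BJ)/def2-SVP to PBE0-D3(BJ)/def2-TZVP//B3LYP-D3(BJ)/def2-SVP lowers the barrier, counted from the reactant at its lowest located minimum, by 4.3 kcal/mol.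

Finally, where does the step lead? The step shows a reaction energy of 6.4 kcal/mol in electronic energy between the minima at the two ends of the path at B3LYP-D3(BJ)/def2-SVP in the gas phase. It also shows a reaction energy of 4.4 kcal/mol in electronic energy between the minima at the two ends of the path at ωB97M-V/def2-TZVP//B3LYP-D3(BJ)/def2-SVP in the gas phase.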